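`CC(C)(C)/[CH:6]=[CH:4]\[CH2:5][N:9]=[N+:8]=[N-:3]>>CC(C)(C)[C@H:6]([CH:4]=[CH2:5])[N:3]=[N+:8]=[N-:9]`

`C[Si](C)(C)C/[CH:6]=[CH:4]\[CH2:5][N:9]=[N+:8]=[N-:3]>>C[Si](C)(C)C[C@@H:6]([CH:4]=[CH2:5])[N:3]=[N+:8]=[N-:9]`

Read from left to right, both reactions drawn here are of one class: each is a [3,3]-sigmatropic shift of an allylic azide (Winstein rearrangement).

One group is changed between the two structures: C6 carries a tert-butyl group in the tert-butyl member and a (trimethylsilyl)methyl group in the (trimethylsilyl)methyl member. Every other atom is drawn alike in both. Each starting molecule is a primary allylic azide: a cis double bond joins C6 to C4, C4 is bonded to the methylene carbon C5, and C5 carries the azide chain through N9, with N8 in the centre of that chain and N3 at its free end. In both reactions the new bond N3-C6 forms and N9-C5 breaks. In the same step C5-C4 rises to a double bond and C4-C6 drops to a single bond. The changed group sits directly on C6, an atom that gains a bond. In the tert-butyl member a quaternary carbon is bonded to C6; in the (trimethylsilyl)methyl member a methylene carbon is bonded to C6, and the silicon with its three methyl groups stands on that methylene. Each product is a secondary allylic azide: C6 carries hydrogen, the changed group, the azide through N3, and a terminal vinyl group made of C4 and C5, with N9 as the free end of the chain.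

At 1.0 kcal/mol or less a gap counts as too close to call; each structure is the one optimised in the gas phase, with the solvent model added by a single-point calculation; electronic energy and the level B3LYP-D3(BJ)/def2-SVP apply to every barrier here; the zero of both barriers is the reactant at its lowest located minimum.

In the gas phase one finds a barrier of 24.3 kcal/mol for the tert-butyl member and of 24.0 kcal/mol for the (trimethylsilyl)methyl member, a gap of 0.3 kcal/mol: too close to call.

The barriers in a conductor-like polarizable continuum model of acetonitrile are 22.8 kcal/mol for the tert-butyl member and 21.3 kcal/mol for the (trimethylsilyl)methyl member; the gap is 1.5 kcal/mol, and the lower barrier is the (trimethylsilyl)methyl member's.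

The barriers move by -1.5 kcal/mol for the tert-butyl member and by -2.7 kcal/mol for the (trimethylsilyl)methyl member between the gas phase and the conductor-like model of acetonitrile; the (trimethylsilyl)methyl member's barrier less the tert-butyl member's makes a gap of -0.3 kcal/mol before the change and of -1.5 kcal/mol after, a move of 1.2 kcal/mol.

Over 107 counted pairs, made of 83 reactions of this class, a single barrier moves by a median of 1.6 kcal/mol, the gap of a pair by a median of 1.3 kcal/mol, signs left aside; eight of ten gaps stay within 1.9 kcal/mol; taken over the 93 pairs whose gap is called in the gas phase: the same order in the conductor-like model of acetonitrile in 89, the other order in none, too close to call in 4; this pair is one of those counted.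

For a further pair of this class, the gap in the conductor-like model of acetonitrile is estimated as the gap in the gas phase, plus or minus 1.9 kcal/mol in eight cases of ten; a single barrier moves further, though by less than twice as much: 1.6 kcal/mol in the median against 1.3 kcal/mol; none of these numbers says how accurate the continuum model is.

Worked on this pair: a move of 1.2 kcal/mol, within the allowance of 1.9 kcal/mol; and an order that cannot be called in the gas phase is called in the conductor-like model of acetonitrile: the lower barrier is the (trimethylsilyl)methyl member's.

How often such an estimate holds was counted on some computed cases of the class; for further cases it may hold less often.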